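Look with me at the groups on the reacting atoms in this reaction: `CC(=O)[N-:2]/[N+:9](C)=[N:6]/C(F)F.FC(F)(F)[C:7]#[CH:8]>>CC(=O)[N:2]1[N:9](C)[N:6](C(F)F)[CH:8]=[C:7]1C(F)(F)F`. An acetyl group stands on N2, a methyl group on N9, a difluoromethyl group on N6 and a trifluoromethyl group on C7, and C8 carries a single hydrogen. As drawn, from left to right, this step is a 1,3-dipolar cycloaddition of an azimine to an alkyne. What are the two molecules? The azimine, `CC(=O)[N-:2]/[N+:9](C)=[N:6]/C(F)F`, is an open chain of three nitrogens, N2, N9 and N6. You can read a negative formal charge on N2 and a positive formal charge on N9. N9 is joined to N6 by a double bond, and to N2 by a single bond as drawn. The alkyne, `FC(F)(F)[C:7]#[CH:8]`, has its triple bond between C7 and C8, and C8 is the terminal carbon. Which bonds have to change? Two bonds form, N6-C8 and N2-C7. So the azimine end that bears the difluoromethyl group takes the alkyne carbon that bears the hydrogen, and the end that bears the acetyl group takes the carbon that bears the trifluoromethyl group. N6-N9 drops to a single bond. The triple bond C7-C8 drops to a double bond. What is new in `CC(=O)[N:2]1[N:9](C)[N:6](C(F)F)[CH:8]=[C:7]1C(F)(F)F`? A five-membered ring, closed by the two new bonds, now holds the three nitrogens in sequence and a carbon-carbon double bond. N2 now bears the acetyl group, N9 and C7, N6 bears the difluoromethyl group, N9 and C8, and the formal charges on N2 and N9 are gone.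

Gas phase, electronic energies, barriers from the separated molecules; the geometries come from B3LYP-D3(BJ)/def2-SVP. +6.6 kcal/mol: by so much this step's barrier moves from B3LYP-D3(BJ)/def2-SVP, 4.8 kcal/mol, to B3LYP-D3(BJ)/def2-TZVP, 11.4 kcal/mol. Over 255 steps of the class, computed alike, that change has a median of +5.2 kcal/mol; its middle eight tenths run from +3.7 kcal/mol to +6.3 kcal/mol: this step lies over the upper end of that span. Add the class's median to a barrier at B3LYP-D3(BJ)/def2-SVP: in eight of ten or more of these steps the sum lay within 1.5 kcal/mol of the barrier at B3LYP-D3(BJ)/def2-TZVP; on a next step of the class allow for as much. For this step too the sum came within the allowance: 10.0 kcal/mol, 1.4 kcal/mol from its barrier at B3LYP-D3(BJ)/def2-TZVP.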